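What could the forecaster see? The two drawn molecules, the list of bonds that change, the method and the medium. It saw no energy, no length, no bond order. I start from the same place.

Partner A is `[N-:4]=[N+:6]=[N:2]c1ccc(C(F)(F)F)cc1`, which bears N2, N4 and N6, and partner B is `[CH2:5]=[CH:3]C#N`, which bears C3 and C5. I read the structures. In partner A three nitrogens stand in a row. N2 carries the ring with the trifluoromethyl group, N6 sits in the middle, N4 is the free end. In partner B the carbon C3 carries the cyano group and C5 is the methylene end. In the product a ring of five atoms is drawn. N2-C5 forms. N4-C3 forms. The drawn product has C5-C3 as a single bond and N2-N6 as a single bond. That is all the drawing tells me.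

Now the forecast. The forecaster reasoned that the trifluoromethyl group pushes the orbitals of the azide down and that the cyano group does the same for the alkene. It reasoned that the leading orbital interaction would therefore be weak. The forecaster also thought that the azide must bend, so a distortion cost should enter the barrier. From both points it expected a barrier on the high side for this kind of ring closure. For the lengths, the forecaster argued that N2 and the accessible methylene end C5 should meet closely, and it expected N4-C3 to stay longer since closing it would disturb the link between the cyano group and the alkene. The saddle point was expected to be central.

I turn to the computed saddle point, geometry before energy. The reacting atoms form a ring of five atoms there. I take the bond to the methylene end. The optimised structure has N2-C5 at 2.03 Å at the transition state. The forecast of 2.12 Å for N2-C5 came out 0.09 Å too long, which counts as a hit. I move to the bond at the cyano-bearing carbon. Here I find N4-C3 at 2.21 Å. For this second distance, the forecast of 2.30 Å for N4-C3 came out 0.09 Å too long, which counts as a hit. For scale I note the far end, with N2-C5 at 1.46 Å at the product end of the path and N4-C3 at 1.51 Å.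

Next question: what does it cost? A convention comes in here: energies are given in electronic energy at ωB97M-V/def2-TZVP//B3LYP-D3(BJ)/def2-SVP in the gas phase, unless something else is named, and a barrier is counted from the complex of the two partners. I look at the bending of the azide. In the calculation, the electronic distortion energy of partner B at B3LYP-D3(BJ)/def2-SVP in the gas phase, 7.2 kcal/mol, is smaller than that of partner A, 20.7 kcal/mol. Against that cost stands an electronic interaction energy of -14.7 kcal/mol between the two distorted partners at the transition state at B3LYP-D3(BJ)/def2-SVP in the gas phase. From the separated molecules this leaves a 13.2 kcal/mol barrier in electronic energy above the separated molecules at B3LYP-D3(BJ)/def2-SVP in the gas phase. The orbitals get one glance: the gap from the HOMO of partner A to the LUMO of partner B at B3LYP-D3(BJ)/def2-SVP, 5.1 eV, is smaller than the gap from the HOMO of partner B to the LUMO of partner A at B3LYP-D3(BJ)/def2-SVP, 6.4 eV. Now the barrier that counts for the comparison. The calculation gives a 23.3 kcal/mol barrier in electronic energy above the complex of the two partners at ωB97M-V/def2-TZVP//B3LYP-D3(BJ)/def2-SVP in the gas phase. On that height, the blind forecast of 20.5 kcal/mol for the barrier in electronic energy above the complex of the two partners at ωB97M-V/def2-TZVP//B3LYP-D3(BJ)/def2-SVP in the gas phase came out 2.8 kcal/mol too low. Beyond the saddle point the path ends with a -20.9 kcal/mol reaction energy in electronic energy between the minima at the two ends of the path at ωB97M-V/def2-TZVP//B3LYP-D3(BJ)/def2-SVP in the gas phase.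

One question is left: how far along is the saddle point? I need bond orders for that, and the bond orders are of Wiberg's kind, in the IAO basis and the charges are IAO charges, at B3LYP-D3(BJ)/def2-SVP. The new bonds show an N2-C5 bond order of 0.40 at the transition state and an N4-C3 bond order of 0.33. The old bonds show a C5-C3 bond order of 1.47 and an N2-N6 bond order of 1.37. As a single figure, on average the two forming bonds stand at 38% of their change in bond order. Along the path the bonds change in one stage. As to where that places the saddle point, the blind forecast that the transition state would be central does not hold: the saddle point is early.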